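`C[CH:8](/[C:9](N)=[CH:6]/O)[NH2:7]`

Which bonds have to be made and which broken among N7, C6, C8 and C9? You read them off the reaction as drawn: `C[CH:8](/[C:9](N)=[CH:6]/O)[NH2:7]>>C/[CH:8]=[C:9](/N)[CH:6](O)[NH2:7]`. A class means here the same pattern of bonds that form, break or change their order, between the same elements; its members are steps of two public data sets, computed anew.

What is the reactant? You have an open chain of four carbons: a methyl group at one end, then C8, then C9, then C6. C8 bears that methyl group, one hydrogen and the amino group whose nitrogen is N7. C9 bears a second amino group and no hydrogen. C6 bears a hydroxyl group and one hydrogen. The one double bond of the molecule joins C9 to C6, so an amino group stands on one of its carbons and a hydroxyl group on the other. C8 and C6 are both bonded to C9, and they have no bond to each other.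

What has to change? N7-C6 forms. C8-N7 breaks. C9-C6 drops to a single bond. C8-C9 rises to a double bond. Look at what stays put as well: the amino group on C9 and the hydroxyl group on C6 keep their bonds, and no hydrogen changes its atom. Which atoms make up the reacting core? At the saddle point N7, C8, C9 and C6 form a ring of four atoms.

And what is new in the product? C6 now bears the hydroxyl group and the amino group of N7 on one carbon, beside its hydrogen, and C8, with its methyl group and its hydrogen, has become a carbon of the double bond.

Both barriers are electronic energies in the gas phase, counted from the minimum at the reactant end of the path, on geometries from B3LYP-D3(BJ)/def2-SVP. This step's barrier is 73.5 kcal/mol at M06-2X/def2-TZVP and 71.1 kcal/mol at ωB97M-V/def2-TZVP: it moves by -2.4 kcal/mol. Over 181 steps of the class, computed alike, that change has a median of -1.5 kcal/mol; its middle eight tenths run from -2.2 kcal/mol to -0.9 kcal/mol: this step lies under the lower end of that span. A next step of this class computed alike: its barrier at M06-2X/def2-TZVP plus the class's median, give or take 0.7 kcal/mol, is what to expect at ωB97M-V/def2-TZVP: it held in eight of ten or more of these steps. On this step itself 73.5 kcal/mol with the median added gives 72.0 kcal/mol, 0.9 kcal/mol from the 71.1 kcal/mol at ωB97M-V/def2-TZVP: outside that allowance; taken as it is, the barrier at M06-2X/def2-TZVP misses that at ωB97M-V/def2-TZVP by 2.4 kcal/mol; this step is itself among the 181 steps counted.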